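Let us put the cyclopropyl reaction on the board: `C1CC1[N+:2](=[CH2:9])[O-:6].N#C/[CH:5]=[CH:1]/C#N>>N#C[C@@H:5]1[CH2:9][N:2](C2CC2)[O:6][C@H:1]1C#N`. N2 carries three things: the methylene end C9, the oxygen O6 and a cyclopropyl ring. The partner is an alkene, with one cyano group on C5 and one on C1. Two bonds form, C9-C5 and O6-C1, and a ring closes with N2 in it.

Now we swap one group and leave everything else alone: the phenyl member starts from `[CH2:9]=[N+:2]([O-:6])c1ccccc1` and meets the same alkene. The group that changes sits on N2, and N2 is the neighbour of C9 and of O6, the two atoms that take up new bonds. What does this swap do to the barrier? How far has each new bond come at the transition state? And where does the step end?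

Our convention for what comes: energies are given in electronic energy at ωB97M-V/def2-TZVP//B3LYP-D3(BJ)/def2-SVP in the gas phase and a barrier is counted from the separated molecules, unless something else is named. On the barrier itself, going from the phenyl member to the cyclopropyl member raises the barrier in electronic energy above the separated molecules at ωB97M-V/def2-TZVP//B3LYP-D3(BJ)/def2-SVP in the gas phase by 2.6 kcal/mol, from 3.1 kcal/mol to 5.7 kcal/mol.

Now we look at the two transition states. In each, the reacting atoms form a ring of five atoms. For how far a bond has changed we need a scale: the bond orders are of Wiberg's kind, in the IAO basis and the charges are IAO charges, at B3LYP-D3(BJ)/def2-SVP.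

We begin at C9, the carbon on N2, and its new bond to C5. How far has C9-C5 come in the two members? In the calculation, the share of its change in bond order that C9-C5 has made at the transition state of the cyclopropyl member, 50%, is larger than that at the transition state of the phenyl member, 44%.

Then we cross to the oxygen side of the ring and to the charges on the reacting atoms. The two members are about the same in the share of its change in bond order that O6-C1 has made, the charge on C9, the charge on O6, the charge on C5 and the charge on C1, all at the transition state.

What remains is the end of the path. The cyclopropyl member ends at `N#C[C@@H]1CN(C2CC2)O[C@H]1C#N`, the phenyl member at `N#C[C@H]1CN(c2ccccc2)O[C@@H]1C#N`. The reaction energy in electronic energy between the separate, relaxed molecules of the two sides at ωB97M-V/def2-TZVP//B3LYP-D3(BJ)/def2-SVP in the gas phase for the phenyl member, -34.5 kcal/mol, is lower than that for the cyclopropyl member, -32.2 kcal/mol.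

We close with the barriers from the method that gave us the geometries. The barrier in electronic energy above the separated molecules at B3LYP-D3(BJ)/def2-SVP in the gas phase for the cyclopropyl member, 1.5 kcal/mol, is higher than that for the phenyl member, -2.2 kcal/mol.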